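Which bonds must be made and broken in `[H]/N=[CH:5]\[CH:8]=[C:1](\C)[O:2]O>>C[C:1]#[CH:8].[H]/N=[CH:5]\[O:2]O`? C5-O2 forms, while C8-C5 breaks and C1-O2 breaks. The bonds that change in this step: a carbon-oxygen bond forms, a carbon-carbon bond breaks, a carbon-oxygen bond breaks and a carbon-carbon double bond becomes a triple bond; the members of its class, steps that start from one molecule, drawn from a public data set and recomputed here, share this pattern. In the steps of one class the same bonds change and the same ones share an atom; the members have at most 10 non-hydrogen atoms. What are you looking at on the left? It is one open-chain molecule with seven non-hydrogen atoms. At one end stands a nitrogen that carries a hydrogen and is double-bonded to C5. C5 carries a hydrogen of its own and is singly bonded to C8. C8 also carries a hydrogen and is double-bonded to C1. C1 bears a methyl group and O2, and O2 is the inner oxygen of a hydroperoxy group, whose outer oxygen ends in a hydrogen. Which atoms make up the reacting core? They are C1, O2, C5 and C8, and at the saddle point these reacting atoms form a ring of four atoms. What comes out on the right? You get two molecules. One is propyne, `[CH:8]#[C:1]C`, with a new triple bond between C1 and C8: C1 now bears the methyl group, and C8 bears its hydrogen. The other is `[H]/N=[CH:5]\[O:2]O`, where C5 now bears the nitrogen, its hydrogen and the hydroperoxy group through O2. Electronic energies in the gas phase, barriers from the minimum at the reactant end of the path; both levels on geometries from B3LYP-D3(BJ)/def2-SVP. The barrier of this step: 90.9 kcal/mol at M06-2X/def2-TZVP; 89.4 kcal/mol at ωB97M-V/def2-TZVP; the move, -1.5 kcal/mol. For that change the class's median is -2.3 kcal/mol over 87 steps computed alike; eight of ten lie between -3.5 kcal/mol and -1.5 kcal/mol; this step lies at the upper edge of that span. What to allow for on a next step of this class computed alike: 1.2 kcal/mol around the barrier at M06-2X/def2-TZVP with the class's median added, as in eight of ten or more of these steps. Left as it stands, this step's 90.9 kcal/mol at M06-2X/def2-TZVP lies 1.5 kcal/mol from its barrier at ωB97M-V/def2-TZVP; the sum with the median, 88.6 kcal/mol, is 0.8 kcal/mol off, within the allowance. This step is itself among the 87 steps counted.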